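Here is today's case on the board, so read it with me: `Oc1cc(Cl)c(c(c1)Cl)[C@@H](N)CC[C@H](c1c(Cl)cc(cc1Cl)O)[N:3](CC)CCC[CH2:2][Br:4]>>c1(Cl)c(c(cc(O)c1)Cl)[C@H]([N+:3]1(CC)[CH2:2]CCC1)CC[C@@H](c1c(Cl)cc(cc1Cl)O)N.[Br-:4]`. The forecaster's first thought on seeing these structures was that the lone pair of N3 would attack C2 from the back and expel bromide. The change drawn is a displacement of bromide by an amine of the same chain, which closes a ring.

What can you read off the drawing yourself? In the reactant, N3 carries an ethyl group, a four-carbon chain and a carbon bearing a dichlorinated phenol ring. C2 is the methylene end of that chain, and it carries Br4. The product holds a five-membered ring and a bromide ion. N3-C2 forms and C2-Br4 breaks.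

What should someone with only these structures make of the barrier? The forecaster reasoned that a neutral reactant giving ions would have to separate charge, and that this would raise the barrier. It reasoned that nothing around the molecule would stabilize that charge. Three things should pull the other way: a fairly strong nitrogen nucleophile, a good leaving group in bromide and an open primary carbon. The forecaster judged that the tether would bend N3, C2 and Br4 somewhat away from a straight line, at some cost. It thought the aryl-bearing substituent on nitrogen would make the attack a bit dearer too.

And the geometry of the transition state? The forecaster reasoned that the ions would need close contact to hold their charges together. It expected a strong stretch of C2-Br4 and a fairly short forming N3-C2 bond at the transition state.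

Now turn to the calculation. The origin of energies and coordinates is OrbMol v2, a neural network potential. From here on, the measure is gas-phase electronic energy, from the minimum at the start of the path, if nothing else is said.

How high is the climb? Reading the step from left to right, the computation gives a barrier of 25.1 kcal/mol. On the barrier, the blind forecast of 24.0 kcal/mol for the barrier turned out 1.1 kcal/mol too low. The step also carries an 8.3 kcal/mol reaction energy from one end of the path to the other, the products staying together as an ion pair. The path was followed from one starting conformer.

What do the two changing bonds look like at the saddle point? The bond orders are Wiberg's, taken from GFN2-xTB. The computed structure has an N3-C2 bond order of 0.34 at the transition state and a C2-Br4 bond order of 0.52.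

Take the forming bond next. The product has N3-C2 measuring 1.54 Å at the path's end. The saddle point has N3-C2 measuring 2.05 Å at the saddle point. Concerning this distance, the guess of 2.02 Å for N3-C2 ended up 0.03 Å too short.

What about the breaking bond? The reactant has C2-Br4 measuring 1.96 Å at the path's reactant end. The saddle point has a C2-Br4 length of 2.54 Å at the saddle point. The forecast of 2.58 Å for C2-Br4 proved 0.04 Å too long. The potential was fitted to ωB97M-V/def2-TZVPD. The uphill reaction energy belongs to the gas phase. A polar solvent stabilises the ammonium and bromide ions, and there such a ring closure runs downhill.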